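Let us put the step on the board and take our time with it: `C[B:9](C)[O:6][CH:5]=[CH2:3].CC[CH:4]=[O:2]>>CC[C@H:4]([CH2:3][CH:5]=[O:6])[O:2][B:9](C)C`. The forecaster pictured B9 reaching over from O6 to O2 while C3 attacked C4, all within one closed ring of atoms.

The step drawn here, read from left to right, is an aldol addition of a boron enolate to an aldehyde over a ring of six in which boron passes from the enolate's oxygen to the aldehyde's. To keep the names straight, partner A is `[CH2:3]=[CH:5][O:6][B:9](C)C`, which bears C3, C5, O6 and B9, and partner B is `CC[CH:4]=[O:2]`, which bears O2 and C4.

Let us read the drawing slowly before anything else. In partner A, C3 is the methylene end of a double bond to C5, C5 bears O6, and O6 bears B9 with its two methyl groups. In partner B, C4 is the carbonyl carbon, double-bonded to O2 and carrying an ethyl group. Going from left to right, C3-C4 forms, B9-O2 forms and O6-B9 breaks. Meanwhile C3-C5 drops to a single bond, C5-O6 rises to a double bond and O2-C4 drops to a single bond. If we walk round B9, O6, C5, C3, C4 and O2, we have traced a ring of six.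

Now back to what the forecaster made of all this. The forecaster reasoned that two small methyl groups would leave B9 strongly Lewis acidic. It reasoned that B9-O2 should run ahead of carbon-carbon bonding, with that contact already close to a dative bond length. The forecaster judged that the step should be strongly exergonic since a weak pi bond and a dative contact would give way to a full sigma bond and a covalent boron-oxygen bond. It concluded that this driving force should make the transition state early, with C3-C4 still long and the new bond only partly formed. The forecaster argued that the barrier above the complex would come from the entropic cost of organising the chair and from the lost conjugation of the boron enolate.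

Now we turn to the optimised saddle point, where the six atoms of the ring lie roughly as in the chair form of cyclohexane. What separates C3 from C4 there? The optimised structure has a C3-C4 distance of 2.25 Å at the transition state. The forecast of 2.20 Å for C3-C4 came out 0.05 Å too short, which counts as a hit. For scale, we write beside it a C3-C4 distance of 1.52 Å at the product end of the path.

What about boron and its new oxygen? Here the saddle point shows a B9-O2 distance of 1.57 Å at the transition state. The forecast of 1.65 Å for B9-O2 came out 0.08 Å too long, which counts as a hit. On the other side of boron we note an O6-B9 distance of 1.39 Å at the reactant end of the path and an O6-B9 distance of 1.53 Å at the transition state. O6-B9 at the transition state, 1.53 Å, is shorter than B9-O2, 1.57 Å.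

Lengths alone leave us wanting a common scale for all these bonds. For that scale, the bond orders are of Wiberg's kind, in the IAO basis and the charges are IAO charges, at B3LYP-D3(BJ)/def2-SVP. C3-C4 stands at 32% of its change in bond order at the transition state, while B9-O2 stands at 54% of its change in bond order. O6-B9 stands at 32% of its change in bond order. At the transition state, B9-O2 is further along than O6-B9, and O6-B9 and C3-C4 are about equally far along at the transition state. Elsewhere in the ring we find a C5-O6 bond order of 1.33 at the transition state, a C3-C5 bond order of 1.49 and an O2-C4 bond order of 1.42. The calculation also assigns a synchronicity of 0.82 at the transition state. On average the three forming and breaking bonds stand at 40% of their change in bond order at the transition state. The blind forecast that the transition state would be early holds: the transition state is early.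

Charge moves between the partners too, so let us write that up. Partner B has given up 0.12 e of charge at the transition state, and partner A has taken up 0.12 e of charge at the transition state. Then come the frontier orbitals of the separate partners. The gap from the HOMO of partner B to the LUMO of partner A at B3LYP-D3(BJ)/def2-SVP, 7.0 eV, is larger than the gap from the HOMO of partner A to the LUMO of partner B at B3LYP-D3(BJ)/def2-SVP, 6.1 eV.

We have kept the energies for last, and we should fix their terms on the board. From here on, what follows is free energy (low modes after Grimme, 1 M) at ωB97M-V/def2-TZVP on geometries from B3LYP-D3(BJ)/def2-SVP in the gas phase wherever nothing else is named, with each barrier counted from the complex of the two partners. Bending the partners into shape comes at a price. The electronic distortion energy of partner B at B3LYP-D3(BJ)/def2-SVP in the gas phase, 10.8 kcal/mol, is smaller than that of partner A, 39.9 kcal/mol. The calculation sets beside these an electronic interaction energy of -51.5 kcal/mol between the two distorted partners at the transition state at B3LYP-D3(BJ)/def2-SVP in the gas phase. For the step as a whole we write a reaction energy of -18.3 kcal/mol in free energy (low modes after Grimme, 1 M) between the minima at the two ends of the path at ωB97M-V/def2-TZVP//B3LYP-D3(BJ)/def2-SVP in the gas phase. That leaves the climb itself, for which the computed path has an 11.8 kcal/mol barrier in free energy (low modes after Grimme, 1 M) above the complex of the two partners at ωB97M-V/def2-TZVP//B3LYP-D3(BJ)/def2-SVP in the gas phase. The blind forecast of 13.0 kcal/mol for the barrier in free energy (low modes after Grimme, 1 M) above the complex of the two partners at ωB97M-V/def2-TZVP//B3LYP-D3(BJ)/def2-SVP in the gas phase came out 1.2 kcal/mol too high, which counts as a hit.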